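`c1ccc(O/[CH:6]=[CH:4]/[CH2:2][SiH3:8])cc1>>c1ccc(O[C@@H:6]([SiH3:8])[CH:4]=[CH2:2])cc1`

`FC(F)(F)c1ccc(/[CH:6]=[CH:4]/[CH2:2][SiH3:8])cc1>>FC(F)(F)c1ccc([C@@H:6]([CH:4]=[CH2:2])[SiH3:8])cc1`

Each of the two reactions drawn here, read from left to right, is a 1,3-silyl shift of an allylsilane.

One group separates the two structures: the group on C6, which is phenoxy in the phenoxy member and 4-(trifluoromethyl)phenyl in the 4-(trifluoromethyl)phenyl member. The rest of the reacting part is the same in both: a three-carbon chain of C2, C4 and C6, with a silyl group on C2 and a carbon-carbon double bond between C4 and C6. In the phenoxy member, an oxygen joins C6 to an unsubstituted benzene ring. In the 4-(trifluoromethyl)phenyl member, a ring carbon is bonded straight to C6, and the trifluoromethyl group stands on the ring carbon opposite. In both reactions Si8-C6 forms and Si8-C2 breaks. C4-C6 drops to a single bond, and C2-C4 rises to a double bond. The group that is changed sits directly on C6, an atom that gains a bond, and its first atom is three bonds away from C4's other neighbour, C2. Each product is again an allylsilane, with a methylene at the end of the chain, and its C6 carries hydrogen, silicon, C4 and the group.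

The barriers are given at B3LYP-D3(BJ)/def2-SVP, in the gas phase, all of them; both members' barriers are counted from the reactant at its lowest located minimum; one set of geometries, from B3LYP-D3(BJ)/def2-SVP, serves both kinds of energy, and the harmonic frequencies come from there too; two barriers that lie 1.0 kcal/mol or less apart count as too close to call; for the free energies every molecule counts as an ideal gas at 1 atm and 298.15 K.

In electronic energy the barrier is 53.4 kcal/mol for the phenoxy member and 47.5 kcal/mol for the 4-(trifluoromethyl)phenyl member; the gap is 5.9 kcal/mol, and the lower barrier is the 4-(trifluoromethyl)phenyl member's.

In free energy the calculation gives 53.5 kcal/mol for the phenoxy member and 48.1 kcal/mol for the 4-(trifluoromethyl)phenyl member; the gap is 5.4 kcal/mol, and the lower barrier is the 4-(trifluoromethyl)phenyl member's.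

The barriers move by +0.1 kcal/mol for the phenoxy member and by +0.6 kcal/mol for the 4-(trifluoromethyl)phenyl member between electronic energy and free energy: the gap (the 4-(trifluoromethyl)phenyl member's barrier less the phenoxy member's) goes from -5.9 kcal/mol to -5.4 kcal/mol and so moves by 0.5 kcal/mol.

Across 257 counted pairs of 198 reactions in this class, the same change of the kind of energy moves a barrier by 0.4 kcal/mol in the median and a pair's gap by 0.3 kcal/mol, sizes without sign; eight of ten gaps move by 0.6 kcal/mol or less; counted over the 166 pairs whose gap is called in electronic energy: the same order in free energy in 153, the other order in none, too close to call in 13; this pair is one of those counted.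

As for a further pair of this class, carry the gap over from electronic energy to free energy unchanged and allow 0.6 kcal/mol, which covers eight cases of ten; against a gap's 0.3 kcal/mol, a barrier's own median move is 0.4 kcal/mol: more, but not twice as much; how true the harmonic treatment is lies outside these numbers.

Here the gap moves by 0.5 kcal/mol, which is within the allowance of 0.6 kcal/mol; the 4-(trifluoromethyl)phenyl member has the lower barrier in electronic energy and in free energy alike: the order holds.

How often such an estimate holds was counted on some computed cases of the class; for further cases it may hold less often.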